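Look at the groups around the reacting atoms in this step: `CC(C)(C)[C:7](=[O:4])[CH-:3][N+:8]#[C:9]c1ccco1>>CC(C)(C)[c:7]1[o:4][c:9](-c2ccco2)[n:8][cH:3]1`. What sits where? On the left you have an open chain. C7 is a carbonyl carbon: it holds O4 by a double bond and carries a tert-butyl group. Its other neighbour is C3, which bears one hydrogen and the formal negative charge. Next to C3 stands N8 with the formal positive charge, joined by a triple bond to C9, and C9 carries a furan ring. So the two ends of the chain are O4 and C9. And on the right? You find a five-membered ring made of O4, C9, N8, C3 and C7, with the tert-butyl group and the furan ring on the carbons that held them before. Which bond is new? Read it off: C9-O4 forms, and that closes the ring. In the drawing, C7-O4 drops to a single bond, N8-C9 drops from a triple to a double bond and C3-C7 rises to a double bond.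

The step drawn here, read from left to right, is a ring closure of a C-acyl nitrile ylide to an oxazole.

The saddle point and the minima on both sides were optimised at B3LYP-D3(BJ)/def2-SVP in the gas phase. Every other level you meet today is a single point on those structures. So you have three questions to keep in mind. How high is the barrier at the level of the optimisation? What does each other level give for this saddle point? And how far apart do the values lie?

One convention comes before any energy: unless something else is named, an energy here is an electronic energy at B3LYP-D3(BJ)/def2-SVP in the gas phase and a barrier is counted from the reactant at its lowest located minimum. For this ring closure, the calculation gives a 1.7 kcal/mol barrier above the reactant at its lowest located minimum, in electronic energy at B3LYP-D3(BJ)/def2-SVP in the gas phase. Now keep the structures and change the level. The opening single point brings a 1.8 kcal/mol barrier above the reactant at its lowest located minimum, in electronic energy at B3LYP/6-31G(d)//B3LYP-D3(BJ)/def2-SVP in the gas phase. Next in line stands a 2.7 kcal/mol barrier above the reactant at its lowest located minimum, in electronic energy at M06-2X/6-311+G(d,p)//B3LYP-D3(BJ)/def2-SVP in the gas phase. And the remaining level? There you find a 1.0 kcal/mol barrier above the reactant at its lowest located minimum, in electronic energy at ωB97M-V/def2-TZVP//B3LYP-D3(BJ)/def2-SVP in the gas phase.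

Turn now to the two ends of the path, the open chain and the oxazole. How much energy lies between them? Begin with a reaction energy that comes to -39.0 kcal/mol between the reactant and the product, each at its lowest located minimum, in electronic energy at B3LYP-D3(BJ)/def2-SVP in the gas phase. The opening single point brings a reaction energy that comes to -40.1 kcal/mol between the reactant and the product, each at its lowest located minimum, in electronic energy at B3LYP/6-31G(d)//B3LYP-D3(BJ)/def2-SVP in the gas phase. Then comes a reaction energy that comes to -46.4 kcal/mol between the reactant and the product, each at its lowest located minimum, in electronic energy at M06-2X/6-311+G(d,p)//B3LYP-D3(BJ)/def2-SVP in the gas phase. The row closes with a reaction energy that comes to -47.8 kcal/mol between the reactant and the product, each at its lowest located minimum, in electronic energy at ωB97M-V/def2-TZVP//B3LYP-D3(BJ)/def2-SVP in the gas phase.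

Back to the saddle point, and to your last question. Two of the single-point levels can now be set beside the level of the optimisation. Take the opening one again. In electronic energy in the gas phase, the change from B3LYP-D3(BJ)/def2-SVP to B3LYP/6-31G(d)//B3LYP-D3(BJ)/def2-SVP moves the barrier, counted from the reactant at its lowest located minimum, by 0.1 kcal/mol: the two values count as about the same. Then take the end of the row. In electronic energy in the gas phase, the change from B3LYP-D3(BJ)/def2-SVP to ωB97M-V/def2-TZVP//B3LYP-D3(BJ)/def2-SVP moves the barrier, counted from the reactant at its lowest located minimum, by 0.7 kcal/mol: the two values count as about the same.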